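In `CC[c:9]1[n:1][n:2](C)[c:5](=O)[o:3]1>>CC[C:9]#[N+:1][N-:2]C.O=[C:5]=[O:3]` the bonds that have to break are C9-O3 and N2-C5, and the bonds to be built up are C9-N1 and C5-O3.

As drawn, from left to right, this step is a loss of carbon dioxide from a 1,3,4-oxadiazol-2(3H)-one to a nitrile imine.

What is the starting molecule? `CC[c:9]1[n:1][n:2](C)[c:5](=O)[o:3]1` is a single five-membered ring. Going round it, the ring atoms are C9, N1, N2, C5 and O3, and O3 closes the ring back to C9. That makes two ring carbons, two neighbouring ring nitrogens and one ring oxygen.

What sits on those atoms? C9 bears the ethyl group and N2 bears the methyl group. C5 bears an oxygen outside the ring, drawn as a carbonyl group. N1 and O3 carry no substituent. The molecule as drawn has no formal charges.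

Where do the two breaking bonds lie? C9-O3 joins the ethyl-bearing carbon to the ring oxygen. N2-C5 joins the methyl-bearing nitrogen to the carbonyl carbon. Cutting both divides the ring into two fragments: one of three ring atoms, C9, N1 and N2, and one of two ring atoms, C5 and O3.

Which atoms stay with which? The carbonyl carbon leaves with the ring oxygen and its own carbonyl oxygen. The ethyl and methyl groups remain on C9 and N2, and N1 and N2 stay joined.

What is new in the products? One molecule has become two, and neither holds a ring. In `O=[C:5]=[O:3]`, C5-O3 rises to a double bond, and C5 now bears two doubly bonded oxygens. In `CC[C:9]#[N+:1][N-:2]C`, C9-N1 is a triple bond, N1 bears a formal positive charge and N2 bears a formal negative charge.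

Counted from the reactant at its lowest located minimum; in this class one molecule passes through the saddle point; all at B3LYP-D3(BJ)/def2-SVP, geometries and harmonic frequencies too, as an ideal gas at 298.15 K and 1 atm. A Gibbs free energy of activation adds to the electronic barrier the changes in zero-point energy, thermal enthalpy and, times minus the temperature, entropy. The barrier goes from 54.2 kcal/mol in electronic energy to 49.4 kcal/mol in free energy: by -4.8 kcal/mol. By itself the entropy term is -2.2 kcal/mol: on one molecule's way to the saddle point, translation and nearly all rotation stay as they were. Over 83 counted reactions of the class: a median of -5.0 kcal/mol, -5.7 kcal/mol to -4.2 kcal/mol for four in five; here it lies inside that range. Taking 5.0 kcal/mol off the electronic barrier of each of these reactions gave the one in free energy to within 0.8 kcal/mol in at least four cases in five: the margin to keep. Here: 49.2 kcal/mol with the median correction, 49.4 kcal/mol by the calculation: 0.2 kcal/mol apart, inside the margin.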